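`F[C:1]1=[CH:9][CH:5]=[CH:3][C@H:4]1[SiH3:7]>>F[C@:1]1([SiH3:7])[CH:9]=[CH:5][CH:3]=[CH:4]1`

`Fc1cc(F)cc([C:1]2=[CH:9][CH:5]=[CH:3][C@@H:4]2[SiH3:7])c1>>Fc1cc(F)cc([C@@:1]2([SiH3:7])[CH:9]=[CH:5][CH:3]=[CH:4]2)c1`

As drawn, from left to right, either reaction is a [1,5]-sigmatropic shift of a silyl group around a cyclopentadiene ring.

One change separates the two structures: the group on C1 is a fluorine atom in the fluoro member and a 3,5-difluorophenyl ring in the 3,5-difluorophenyl member. Each reactant is a cyclopentadiene, a five-membered carbon ring running C1, C9, C5, C3, C4 and back to C1, with double bonds at C1-C9 and C5-C3. C4 is the one saturated ring carbon; it carries a hydrogen and the silyl group, whose silicon is Si7. In both reactions Si7-C1 forms and Si7-C4 breaks, so the silyl group ends up on the neighbouring ring carbon. C1-C9 and C5-C3 drop to single bonds, while C4-C3 and C9-C5 rise to double bonds. The changed group sits directly on a reacting atom: C1 takes on the new bond to silicon, and it is bonded to C4, the atom that gives up the old one. In the 3,5-difluorophenyl member the two fluorines stand on the phenyl ring, further off from the reacting atoms. Each product is again a cyclopentadiene, now with C1 as the saturated ring carbon, bearing the silyl group and the varied group, and with C4 keeping its hydrogen.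

The barriers are told in electronic energy, in the gas phase; one set of geometries, from B3LYP-D3(BJ)/def2-SVP, serves both levels; either member's barrier starts from the reactant at its lowest located minimum; gaps of 1.0 kcal/mol or less are left uncalled. At B3LYP-D3(BJ)/def2-SVP the calculation gives 19.8 kcal/mol for the fluoro member and 17.2 kcal/mol for the 3,5-difluorophenyl member; the 3,5-difluorophenyl member's is the lower by 2.6 kcal/mol. At B3LYP-D3(BJ)/def2-TZVP the barrier is 19.1 kcal/mol for the fluoro member and 16.8 kcal/mol for the 3,5-difluorophenyl member; the gap is 2.3 kcal/mol, and the lower barrier is the 3,5-difluorophenyl member's. The barriers move by -0.7 kcal/mol for the fluoro member and by -0.4 kcal/mol for the 3,5-difluorophenyl member between B3LYP-D3(BJ)/def2-SVP and B3LYP-D3(BJ)/def2-TZVP; the 3,5-difluorophenyl member's barrier less the fluoro member's makes a gap of -2.6 kcal/mol before the change and of -2.3 kcal/mol after, a move of 0.3 kcal/mol. For the 132 pairs counted in this class, which 107 reactions make up, the sizes of the moves have these medians: 0.4 kcal/mol for a barrier, 0.3 kcal/mol for a gap; for eight of ten gaps the move is 0.6 kcal/mol or less; counted over the 98 pairs whose gap is called at B3LYP-D3(BJ)/def2-SVP: the same order at B3LYP-D3(BJ)/def2-TZVP in 93, the other order in none, too close to call in 5; this pair is among those counted. Where a further pair of the class comes in, carry the gap over from B3LYP-D3(BJ)/def2-SVP to B3LYP-D3(BJ)/def2-TZVP unchanged and allow 0.6 kcal/mol, which covers eight cases of ten; a barrier by itself moves by 0.4 kcal/mol in the median, more than a gap (0.3 kcal/mol) but less than twice as far; these numbers are on the change of level alone, not on how true either level is. For this pair the gap's move is 0.3 kcal/mol: within the 0.6 kcal/mol of eight in ten; the pair's order holds: the 3,5-difluorophenyl member has the lower barrier at B3LYP-D3(BJ)/def2-SVP and at B3LYP-D3(BJ)/def2-TZVP.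

How often such an estimate holds was counted on some computed cases of the class; for further cases it may hold less often.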